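The forecaster could see the two drawn reactants, the drawn product and the list of bonds that change. It could see no energy, no distance and no bond order from any calculation. The whole reaction is `O=[C:4]=[CH:6]Br.CCO[CH:8]=[CH2:2]>>CCO[C@H:8]1[C@H:6](Br)[C:4](=O)[CH2:2]1`, and partner A is `O=[C:4]=[CH:6]Br`, which bears C4 and C6, and partner B is `[CH2:2]=[CH:8]OCC`, which bears C2 and C8.

What do the drawings alone say? C4 carries the carbonyl oxygen and is joined to C6, which bears the bromine. C8 bears the ethoxy group, and C2 is the methylene end of partner B. C4-C2 forms and C6-C8 forms, so a four-membered ring closes. In the product the ring holds a carbonyl group, a bromine and an ethoxy group.

Which pair of atoms would meet with the greater urgency? The forecaster reasoned that C4 should be the electrophilic centre, sharpened by the carbonyl oxygen and by the bromine next door. It thought that the ethoxy group would push electron density toward C2, and that C8 could carry positive charge beside the oxygen. The forecaster concluded that C4-C2 should be the bond doing the work at the saddle point, and that C6-C8 should be much the longer contact there.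

Where on the path would the saddle point lie? The forecaster argued that one partly made bond and one scarcely made bond should mean an early transition state. It reasoned that the trade of two pi bonds for two sigma bonds should release much energy, and that this should point the same way.

How high would the climb be? The forecaster expected a low barrier, since it pictured a good electronic pairing of the two partners with groups on both sides that could steady the developing charges.

Now the geometry of the optimised saddle point. For the contact between the carbonyl carbon and the methylene end, the structure has a C4-C2 distance of 1.83 Å at the transition state. On that distance, the forecast of 1.95 Å for C4-C2 was 0.12 Å too long, which counts as a hit. By the close of the path this pair of atoms has reached a C4-C2 distance of 1.53 Å at the product end of the path.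

The other contact joins the bromine-bearing carbon to the ethoxy-bearing carbon. The same saddle point shows a C6-C8 distance of 2.71 Å at the transition state. The forecast of 2.60 Å for C6-C8 was 0.11 Å too short, which counts as a hit. The ring bond is complete with a C6-C8 distance of 1.56 Å at the product end of the path.

How far has each bond come in electronic terms? A convention is needed for that: bond orders are Wiberg bond orders in the IAO basis, at B3LYP-D3(BJ)/def2-SVP. By this count C4-C2 has made 56% of its change in bond order at the transition state, and C6-C8 has made 14% of its change in bond order. Over both, the two forming bonds have made 35% of their change in bond order on average. As to the place of the saddle point on the path, the blind forecast that the transition state would be early holds: the saddle point is early.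

What does it cost to bring the two molecules into this arrangement? Here a second convention comes in: energies are given in electronic energy at PBE0-D3(BJ)/def2-SVP//B3LYP-D3(BJ)/def2-SVP in the gas phase, unless something else is named, and a barrier is counted from the separated molecules. The bookkeeping of deformation and attraction is available at the level of the geometry, where the 23.1 kcal/mol of electronic energy to distort partner A, the 9.8 kcal/mol of electronic energy to distort partner B and the electronic interaction energy of -26.4 kcal/mol between them add up to the barrier of 6.5 kcal/mol in electronic energy above the separated molecules at B3LYP-D3(BJ)/def2-SVP in the gas phase.

What does the ring closure give back? The calculation finds a reaction energy in electronic energy between the separate, relaxed molecules of the two sides at PBE0-D3(BJ)/def2-SVP//B3LYP-D3(BJ)/def2-SVP in the gas phase that comes to -39.3 kcal/mol.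

That leaves the height of the climb itself. The single-point energies on the optimised structures yield a 3.7 kcal/mol barrier in electronic energy above the separated molecules at PBE0-D3(BJ)/def2-SVP//B3LYP-D3(BJ)/def2-SVP in the gas phase. Regarding this height, the blind forecast of 9.0 kcal/mol for the barrier in electronic energy above the separated molecules at PBE0-D3(BJ)/def2-SVP//B3LYP-D3(BJ)/def2-SVP in the gas phase was 5.3 kcal/mol too high. On the same geometries the more reliable ωB97M-V/def2-TZVP gives this step a barrier of 11.7 kcal/mol and a reaction energy of -31.6 kcal/mol.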